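I start with the drawing: `FC(F)[CH2:6][OH:8].C/[N:7]=[CH:3]/CC1OCCO1>>FC(F)[CH:6]=[O:8].C[NH:7][CH2:3]CC1OCCO1`. I look at C6. It carries H6 and the oxygen O8, and the difluoromethyl group sits right next to it. O8 carries H8. Now the other molecule. N7 bears a methyl group and is double-bonded to C3. C3 carries a side chain that ends in a ring. That ring holds two oxygens and five atoms in all.

As drawn, from left to right, this step is an uncatalysed transfer of two hydrogens from an alcohol to an imine.

I commit to the bond list. H6-C3 and H8-N7 form. H6-C6 and O8-H8 break. C6-O8 rises to a double bond. C3-N7 drops to a single bond. So H6 moves from C6 to C3, and H8 moves from O8 to N7.

Now I take up the forecaster's reasoning. The forecaster reasoned that a bimolecular transfer with no metal or acid would have a high barrier. It reasoned that the electron-poor alcohol would push that barrier higher still. The forecaster expected a reaction near thermoneutral or mildly uphill, so the transition state should be central. The forecaster thought the difluoromethyl group would make the hydroxyl proton more acidic. It reasoned that the imine nitrogen would be a reasonable base. The forecaster concluded that O8-H8 would change before H6-C6. The forecaster pictured a path in two stages, with proton motion finished first and hydride motion following.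

Now the path. The setting, unless another is named: electronic energy, B3LYP-D3(BJ)/def2-SVP, the gas phase, with a barrier measured from the complex of the two partners. By bond order is meant the Wiberg bond order in the IAO basis, by charge the IAO charge.

I watch H8 between O8 and N7, and H6 between C6 and C3. The point at 3% of the stretch of the path in which the bonds change has an electronic energy at B3LYP-D3(BJ)/def2-SVP in the gas phase of 20.4 kcal/mol above the complex of the two partners, with 1.88 Å for H6-C3 (bond order 0.05), 1.54 Å for H8-N7 (0.20), 1.11 Å for H6-C6 (0.87), 1.00 Å for O8-H8 (0.68).

Where does the transition state lie? 46% of the stretch of the path in which the bonds change lies before the transition state.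

How high is the climb? The calculation gives a 40.4 kcal/mol barrier at ωB97M-V/def2-TZVP//B3LYP-D3(BJ)/def2-SVP in the gas phase, in electronic energy, above the complex of the two partners. Beside it stands a 35.4 kcal/mol barrier at B3LYP-D3(BJ)/def2-SVP in the gas phase, in electronic energy, above the complex of the two partners. The blind forecast of 37.0 kcal/mol for the barrier in electronic energy above the complex of the two partners at B3LYP-D3(BJ)/def2-SVP in the gas phase turned out 1.6 kcal/mol too high, which counts as a hit.

How far have the forming and breaking bonds got at that point? The blind forecast that the transition state would be central holds: at the transition state the four forming and breaking bonds stand, on average, at 56% of their change in bond order; under 40% counts as early and over 60% as late, so it is central; the per cent of the stretch measures something else, the place on the way.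

Do the bonds change together or one after the other? The blind forecast that the path would run in two stages does not hold: along the path the bonds change in one stage. As for the sequence, the forecast that O8-H8 would change before H6-C6 along the path holds: along the path H6-C6 lags behind O8-H8. I take the two breaking bonds. O8-H8 is half changed at 30% of the stretch of the path in which the bonds change, and H6-C6 is half changed at 54% of that stretch.

I turn to the former H6 on C3 and the former H8 on N7. The point at 94% of the stretch of the path in which the bonds change has an electronic energy at B3LYP-D3(BJ)/def2-SVP in the gas phase of 21.9 kcal/mol above the complex of the two partners, with 1.14 Å for H6-C3 (bond order 0.83), 1.02 Å for H8-N7 (0.87), 1.86 Å for H6-C6 (0.08), 1.91 Å for O8-H8 (0.04). The path goes on beyond the point at 94% of that stretch: the energy there is still 6.9 kcal/mol above the minimum at the product end of the path. The calculation finds a 15.0 kcal/mol reaction energy at B3LYP-D3(BJ)/def2-SVP in the gas phase, in electronic energy, between the minima at the two ends of the path.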